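`[H]/N=[C:9](/N)[CH:6](N=C)[CH2:4][NH2:2]`

Start with the groups on the reacting atoms. C9 is an amidine carbon: it carries an imine nitrogen and an amino group, and its third bond goes to C6. C6 is a methine carbon with a methyleneimino nitrogen on it, that nitrogen double-bonded to a terminal methylene. C4 is a methylene next to C6, and it carries the primary amino nitrogen N2. The step as drawn: `[H]/N=[C:9](/N)[CH:6](N=C)[CH2:4][NH2:2]>>C=N[CH:6]=[CH2:4].N=[C:9](N)[NH2:2]`. A class here gathers steps in which the same bonds change; in this step a carbon-nitrogen bond forms, a carbon-carbon bond breaks, a carbon-nitrogen bond breaks and a carbon-carbon single bond becomes a double bond; its fellow members are steps that start from one molecule, from two public data sets, recomputed here. Membership goes by the changing bonds and by which of them share an atom, not by what else the molecule bears; the largest member has 10 non-hydrogen atoms.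

In the reactant, N2 and C9 are joined through C4 and C6, a chain of four atoms. At the saddle point, the reacting atoms C9, C6, C4 and N2 form a ring of four atoms. C9-N2 forms. C9-C6 breaks, N2-C4 breaks, and C6-C4 rises to a double bond. One molecule becomes two. C9 now bears three nitrogens in `N=[C:9](N)[NH2:2]`, guanidine, with N2 as one of its amino groups; C6 in `[CH2:4]=[CH:6]N=C` bears one hydrogen and the imine nitrogen, and C4 is a methylene end.

Geometries from B3LYP-D3(BJ)/def2-SVP; on them electronic energies in the gas phase, barriers from the minimum at the reactant end of the path. The barrier of this step: 61.9 kcal/mol at B3LYP-D3(BJ)/def2-SVP; 67.9 kcal/mol at ωB97M-V/def2-TZVP; the move, +6.0 kcal/mol. That move has a median of +3.8 kcal/mol in its class (419 steps computed alike) and runs from +0.7 kcal/mol to +7.7 kcal/mol in eight of ten: this step lies inside that span. A median move of +3.8 kcal/mol is less than the scatter around it: the allowance counts for more than the median; take the barrier at B3LYP-D3(BJ)/def2-SVP of a next step computed alike and add the median of its class; the barrier at ωB97M-V/def2-TZVP should lie within 3.9 kcal/mol of that: it held in eight of ten or more of these steps. On this step itself the barrier at B3LYP-D3(BJ)/def2-SVP lies 6.0 kcal/mol from the one at ωB97M-V/def2-TZVP; the median added brings it to 65.7 kcal/mol, 2.2 kcal/mol away: within the allowance. This step is itself among the 419 steps counted.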